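`O=[c:1]1[o:5][c:3](-c2ccco2)[n:4][n:7]1C1CC1`

I start with the ring as drawn. It has five members: C1, O5, C3, N4 and N7. C1 carries the exocyclic oxygen. C3 carries a furyl group, and N7 carries a cyclopropyl group. O5 and N4 carry nothing beyond their ring bonds. I write the step down: `O=[c:1]1[o:5][c:3](-c2ccco2)[n:4][n:7]1C1CC1>>O=[C:1]=[O:5].c1coc([C:3]#[N+:4][N-:7]C2CC2)c1`. As drawn, from left to right, this step is a loss of carbon dioxide from a 1,3,4-oxadiazol-2(3H)-one to a nitrile imine. Two bonds break, C3-O5 and N7-C1. C1 leaves with O5 and the exocyclic oxygen as carbon dioxide. C3, N4 and N7 remain in the other product, with the furyl and cyclopropyl groups at its two ends.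

What should this cost? The forecaster reasoned that the furyl group on C3 would delocalize positive character on C3 and N4. It thought the cyclopropyl group on N7 would help slightly. It reasoned that carbon dioxide would be an exceptionally stable departing molecule. It judged that the ring would be a delocalized heterocycle with two strong sigma bonds. It expected the nitrile imine to be a high-energy dipole. The forecaster concluded that the ring would resist opening and that the electronic reaction energy would be uphill.

Now I need the climb itself. The level is ωB97M-V/def2-TZVP//B3LYP-D3(BJ)/def2-SVP in the gas phase, the energies are given in electronic energy and a barrier is counted from the reactant at its lowest located minimum, unless something else is named. For this saddle point the calculation gives a 58.4 kcal/mol barrier in electronic energy above the reactant at its lowest located minimum at ωB97M-V/def2-TZVP//B3LYP-D3(BJ)/def2-SVP in the gas phase. The blind forecast of 39.0 kcal/mol for the barrier in electronic energy above the reactant at its lowest located minimum at ωB97M-V/def2-TZVP//B3LYP-D3(BJ)/def2-SVP in the gas phase lies 19.4 kcal/mol under the calculated value.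

My next question is the kind of energy. Zero-point energy comes in first, and I note a 55.4 kcal/mol barrier in electronic energy with zero-point energy above the reactant at its lowest located minimum at ωB97M-V/def2-TZVP//B3LYP-D3(BJ)/def2-SVP in the gas phase. Enthalpy is next, with a 56.0 kcal/mol barrier in enthalpy above the reactant at its lowest located minimum at ωB97M-V/def2-TZVP//B3LYP-D3(BJ)/def2-SVP in the gas phase. The free energy of activation is the free-energy difference between the saddle point and the reactant, the quantity that enters the rate of a step. Here I have a 54.0 kcal/mol barrier in free energy (harmonic, 1 atm) above the reactant at its lowest located minimum at ωB97M-V/def2-TZVP//B3LYP-D3(BJ)/def2-SVP in the gas phase. The treatment of the low modes is the next switch, and it gives a 54.6 kcal/mol barrier in free energy (low modes after Grimme, 1 atm) above the reactant at its lowest located minimum at ωB97M-V/def2-TZVP//B3LYP-D3(BJ)/def2-SVP in the gas phase. The standard state is the last switch. I write down a 54.0 kcal/mol barrier in free energy (harmonic, 1 M) above the reactant at its lowest located minimum at ωB97M-V/def2-TZVP//B3LYP-D3(BJ)/def2-SVP in the gas phase. Its partner is a 54.6 kcal/mol barrier in free energy (low modes after Grimme, 1 M) above the reactant at its lowest located minimum at ωB97M-V/def2-TZVP//B3LYP-D3(BJ)/def2-SVP in the gas phase.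

Now I hold the structures fixed and change the method. Keeping the structures of the saddle point and of the minima on both sides as B3LYP-D3(BJ)/def2-SVP gave them, the barrier in electronic energy above the reactant at its lowest located minimum in the gas phase is 51.5 kcal/mol at B3LYP-D3(BJ)/def2-SVP, 57.3 kcal/mol at M06-2X/6-311+G(d,p), 61.4 kcal/mol at M06-2X/6-31G(d), 58.2 kcal/mol at PBE0-D3(BJ)/def2-SVP and 58.4 kcal/mol at ωB97M-V/def2-TZVP. I compare each with the geometry's own level. Going from B3LYP-D3(BJ)/def2-SVP to PBE0-D3(BJ)/def2-SVP//B3LYP-D3(BJ)/def2-SVP, in electronic energy in the gas phase, raises the barrier, counted from the reactant at its lowest located minimum, by 6.7 kcal/mol. In turn, going from B3LYP-D3(BJ)/def2-SVP to M06-2X/6-31G(d)//B3LYP-D3(BJ)/def2-SVP, in electronic energy in the gas phase, raises the barrier, counted from the reactant at its lowest located minimum, by 9.9 kcal/mol. Then, going from B3LYP-D3(BJ)/def2-SVP to M06-2X/6-311+G(d,p)//B3LYP-D3(BJ)/def2-SVP, in electronic energy in the gas phase, raises the barrier, counted from the reactant at its lowest located minimum, by 5.8 kcal/mol.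

Continuum solvent comes last. Going from the gas phase to a conductor-like polarizable continuum model of toluene at B3LYP-D3(BJ)/def2-SVP, in electronic energy, lowers the barrier, counted from the reactant at its lowest located minimum, by 2.4 kcal/mol, and going from the gas phase to the SMD (solvation model based on density) continuum model of toluene at B3LYP-D3(BJ)/def2-SVP, in electronic energy, lowers the barrier, counted from the reactant at its lowest located minimum, by 2.2 kcal/mol. For the other solvent, going from the gas phase to a conductor-like polarizable continuum model of acetonitrile at B3LYP-D3(BJ)/def2-SVP, in electronic energy, lowers the barrier, counted from the reactant at its lowest located minimum, by 4.7 kcal/mol, and going from the gas phase to the SMD (solvation model based on density) continuum model of acetonitrile at B3LYP-D3(BJ)/def2-SVP, in electronic energy, lowers the barrier, counted from the reactant at its lowest located minimum, by 4.0 kcal/mol.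

Where does the step lead? The path closes with a reaction energy of 43.6 kcal/mol in electronic energy between the minima at the two ends of the path at ωB97M-V/def2-TZVP//B3LYP-D3(BJ)/def2-SVP in the gas phase. The products apart show a reaction energy of 47.7 kcal/mol in electronic energy between the separate, relaxed molecules of the two sides at ωB97M-V/def2-TZVP//B3LYP-D3(BJ)/def2-SVP in the gas phase. The blind forecast of 21.0 kcal/mol for the reaction energy in electronic energy between the separate, relaxed molecules of the two sides at ωB97M-V/def2-TZVP//B3LYP-D3(BJ)/def2-SVP in the gas phase lies 26.7 kcal/mol under the calculated value.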